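Here is the scheme as I get it: `Clc1ccc([C:7]([CH:5]=[C:9]=[O:8])=[O:1])cc1.C[C:3]#[C:2]C>>C[c:3]1[o:1][c:7](-c2ccc(Cl)cc2)[cH:5][c:9](=[O:8])[c:2]1C`. On the left, C7 carries the chlorophenyl ring and the ketone oxygen O1. Next to it stands C5, which bears one hydrogen and leads on to the ketene carbon C9 with its oxygen O8. The partner is a plain alkyne: C3 and C2 each carry a methyl group. Two bonds form, O1-C3 and C9-C2, and they close a six-membered ring of O1, C7, C5, C9, C2 and C3. C7-C5 rises to a double bond. O1-C7 drops to a single bond, C5-C9 drops to a single bond as well, and C2-C3 drops from a triple to a double bond. The step drawn here, read from left to right, is a [4+2] cycloaddition of an alpha-oxoketene with an alkyne to a 4H-pyran-4-one.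

The saddle point and the minima on both sides were optimised at B3LYP-D3(BJ)/def2-SVP, and every other level here is a single point on those geometries. Before I plan anything around this step, I want three answers. How high is the barrier at the geometry's own level? What do the other levels give for this saddle point? How far does each of them stand from that first figure?

Unless something else is named, an energy here is an electronic energy at B3LYP-D3(BJ)/def2-SVP in the gas phase, and a barrier is counted from the separated molecules. For this step the calculation finds a 13.1 kcal/mol barrier in electronic energy above the separated molecules at B3LYP-D3(BJ)/def2-SVP in the gas phase. The next single point brings an 18.1 kcal/mol barrier in electronic energy above the separated molecules at B3LYP/6-31G(d)//B3LYP-D3(BJ)/def2-SVP in the gas phase. A further single point delivers a 19.6 kcal/mol barrier in electronic energy above the separated molecules at ωB97X-D/6-311+G(d,p)//B3LYP-D3(BJ)/def2-SVP in the gas phase. The remaining one brings a 21.2 kcal/mol barrier in electronic energy above the separated molecules at ωB97X-D/def2-TZVP//B3LYP-D3(BJ)/def2-SVP in the gas phase.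

Now the reaction energies, the whole way from the starting molecules to the ring product. The geometry's own level has a reaction energy in electronic energy between the separate, relaxed molecules of the two sides at B3LYP-D3(BJ)/def2-SVP in the gas phase that comes to -61.2 kcal/mol. Next comes a reaction energy in electronic energy between the separate, relaxed molecules of the two sides at B3LYP/6-31G(d)//B3LYP-D3(BJ)/def2-SVP in the gas phase that comes to -54.5 kcal/mol. The calculation then has a reaction energy in electronic energy between the separate, relaxed molecules of the two sides at ωB97X-D/6-311+G(d,p)//B3LYP-D3(BJ)/def2-SVP in the gas phase that comes to -55.4 kcal/mol. The remaining single point brings a reaction energy in electronic energy between the separate, relaxed molecules of the two sides at ωB97X-D/def2-TZVP//B3LYP-D3(BJ)/def2-SVP in the gas phase that comes to -55.2 kcal/mol.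

Back to the barrier, and to the distance of each single point from the starting figure. Set against B3LYP-D3(BJ)/def2-SVP, B3LYP/6-31G(d)//B3LYP-D3(BJ)/def2-SVP raises the barrier, counted from the separated molecules, by 5.0 kcal/mol, both in electronic energy in the gas phase. In the same way, set against B3LYP-D3(BJ)/def2-SVP, ωB97X-D/6-311+G(d,p)//B3LYP-D3(BJ)/def2-SVP raises the barrier, counted from the separated molecules, by 6.5 kcal/mol, both in electronic energy in the gas phase. Finally, set against B3LYP-D3(BJ)/def2-SVP, ωB97X-D/def2-TZVP//B3LYP-D3(BJ)/def2-SVP raises the barrier, counted from the separated molecules, by 8.1 kcal/mol, both in electronic energy in the gas phase.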